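Two bonds have to be made in `[CH:8]#[N+:2][CH2-:3].COc1ccccc1C[C:7]#[CH:6]>>COc1ccccc1C[C:7]1=[CH:6][CH2:3][N:2]=[CH:8]1`: C8-C7 and C3-C6. The drawing breaks none.

As drawn, from left to right, this step is a 1,3-dipolar cycloaddition of a nitrile ylide to an alkyne.

Which atoms meet? In `[CH:8]#[N+:2][CH2-:3]`, C8 and C3 are the two ends, each bonded to N2, and C3 is the methylene end. In `COc1ccccc1C[C:7]#[CH:6]`, C6 is the terminal carbon of the alkyne, and C7 carries the methylene link to the methoxyphenyl ring. So C8 joins the substituted alkyne carbon, and C3 joins the terminal one.

What does the drawn product look like? C7, C6, C3, N2 and C8 make up a five-membered ring in `COc1ccccc1C[C:7]1=[CH:6][CH2:3][N:2]=[CH:8]1`. C7-C6 is a triple bond in the alkyne and a double bond in that ring, and C8-N2, drawn as a triple bond in the nitrile ylide, also becomes a double bond.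

Where do the energies of this step come from? The saddle point and the minima on both sides were optimised at B3LYP-D3(BJ)/def2-SVP, and each of the other levels is a single point on those structures. The setting, unless another is named: electronic energy, B3LYP-D3(BJ)/def2-SVP, the gas phase, with a barrier measured from the separated molecules. Two questions are open. What does each change of level do to the barrier of this step, and how high is the barrier at each level?

Take the changes of level one at a time, and begin with the level that keeps the basis set of the optimisation: with B3LYP-D3(BJ)/def2-SVP as the reference, B3LYP/def2-SVP//B3LYP-D3(BJ)/def2-SVP gives a barrier, counted from the separated molecules, that is 6.2 kcal/mol higher, in electronic energy in the gas phase.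

What does a different basis set do on its own? The next level keeps the method of the optimisation: with B3LYP-D3(BJ)/def2-SVP as the reference, B3LYP-D3(BJ)/6-31G(d)//B3LYP-D3(BJ)/def2-SVP gives a barrier, counted from the separated molecules, that is 1.6 kcal/mol lower, in electronic energy in the gas phase.

What does a different functional do at that basis set? Here with B3LYP-D3(BJ)/def2-SVP as the reference, M06-2X/6-31G(d)//B3LYP-D3(BJ)/def2-SVP moves the barrier, counted from the separated molecules, by no more than 0.3 kcal/mol, in electronic energy in the gas phase: the two values count as about the same.

And with that functional on another basis set? Now with B3LYP-D3(BJ)/def2-SVP as the reference, M06-2X/def2-TZVP//B3LYP-D3(BJ)/def2-SVP gives a barrier, counted from the separated molecules, that is 2.7 kcal/mol higher, in electronic energy in the gas phase.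

One level remains, with that same basis set and a third functional: with B3LYP-D3(BJ)/def2-SVP as the reference, PBE0-D3(BJ)/def2-TZVP//B3LYP-D3(BJ)/def2-SVP moves the barrier, counted from the separated molecules, by no more than 0.1 kcal/mol, in electronic energy in the gas phase: the two values count as about the same.

How high, then, is the barrier itself at each of these levels? In the same order, one set of structures, the saddle point and the minima on both sides as optimised at B3LYP-D3(BJ)/def2-SVP, gives a barrier in electronic energy above the separated molecules in the gas phase of 6.3 kcal/mol at B3LYP-D3(BJ)/def2-SVP, 12.5 kcal/mol at B3LYP/def2-SVP, 4.7 kcal/mol at B3LYP-D3(BJ)/6-31G(d), 6.6 kcal/mol at M06-2X/6-31G(d), 9.0 kcal/mol at M06-2X/def2-TZVP and 6.2 kcal/mol at PBE0-D3(BJ)/def2-TZVP.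

What does the whole step come to in energy, from the two starting molecules to the ring? The step carries a -93.0 kcal/mol reaction energy at B3LYP-D3(BJ)/def2-SVP in the gas phase, in electronic energy, between the separate, relaxed molecules of the two sides, and the next level in the order gives a -86.8 kcal/mol reaction energy at B3LYP/def2-SVP//B3LYP-D3(BJ)/def2-SVP in the gas phase, in electronic energy, between the separate, relaxed molecules of the two sides. Then come a -97.0 kcal/mol reaction energy at B3LYP-D3(BJ)/6-31G(d)//B3LYP-D3(BJ)/def2-SVP in the gas phase, in electronic energy, between the separate, relaxed molecules of the two sides and a -98.8 kcal/mol reaction energy at M06-2X/6-31G(d)//B3LYP-D3(BJ)/def2-SVP in the gas phase, in electronic energy, between the separate, relaxed molecules of the two sides. The list closes with a -90.3 kcal/mol reaction energy at M06-2X/def2-TZVP//B3LYP-D3(BJ)/def2-SVP in the gas phase, in electronic energy, between the separate, relaxed molecules of the two sides and a -99.1 kcal/mol reaction energy at PBE0-D3(BJ)/def2-TZVP//B3LYP-D3(BJ)/def2-SVP in the gas phase, in electronic energy, between the separate, relaxed molecules of the two sides.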